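In `C/[N+:1]([CH2-:8])=[CH:2]\C#N.C1[CH:6]=[CH:5]1>>C[N:1]1[CH2:8][C@H:5]2C[C@H:6]2[C@H:2]1C#N`, which bonds have to be made and broken, and how far does the barrier of this step move between two kinds of calculation?

As drawn, from left to right, this step is a 1,3-dipolar cycloaddition of an azomethine ylide to an alkene. C2-C6 and C8-C5 are the two new bonds, and each joins one end of the ylide to one carbon of the alkene. C6-C5 drops to a single bond, and so does N1-C2. Nothing leaves: every atom of the two molecules stands in the product.

Now the two molecules, one at a time. The ylide `[CH2-:8]/[N+:1](C)=[CH:2]/C#N` has a chain of three reacting atoms: C8, N1 and C2. C8 is a methylene end with two hydrogens and the formal negative charge. N1 bears the formal positive charge and a methyl group, and it is drawn with a single bond to C8 and a double bond to C2. C2 bears one hydrogen and the cyano group. The alkene is cyclopropene, `[CH:5]1=[CH:6]C1`, a three-membered ring of C5, C6 and one methylene carbon. C5 and C6 each bear one hydrogen and share the double bond of the ring, and the methylene carbon takes no new bond.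

The product `C[N:1]1[CH2:8][C@H:5]2C[C@H:6]2[C@H:2]1C#N` holds a new five-membered ring of N1, C8, C5, C6 and C2, and this ring shares C6-C5 with the three-membered ring, which stays. N1 is now a neutral ring nitrogen that keeps its methyl group, C8 is a neutral ring methylene, and C2, C5 and C6 are stereocentres, with C2 still bearing the cyano group.

Gas phase, electronic energies, barriers from the complex of the two partners; the geometries come from B3LYP-D3(BJ)/def2-SVP. This step's numbers are for its endo transition state. The barriers here count from the complex to which the two molecules first bind: at B3LYP-D3(BJ)/def2-SVP it lies 5.8 kcal/mol below them, and from them the barrier would read -4.8 kcal/mol, a negative number. Keep basis-set superposition in mind: with a double-zeta basis, partners that sit close use each other's basis functions, so the complex and the saddle point both come out a few kcal/mol too low relative to the separated molecules. This step's barrier is 1.0 kcal/mol at B3LYP-D3(BJ)/def2-SVP and 1.8 kcal/mol at B3LYP-D3(BJ)/def2-TZVP: it moves by +0.8 kcal/mol. Eight of ten of the 308 steps of its class computed alike show a move between +0.8 kcal/mol and +1.9 kcal/mol, with a median of +1.4 kcal/mol: this step lies at the lower edge of that span. Add the class's median to a barrier at B3LYP-D3(BJ)/def2-SVP: in eight of ten or more of these steps the sum lay within 0.6 kcal/mol of the barrier at B3LYP-D3(BJ)/def2-TZVP; on a next step of the class allow for as much. On this step itself 1.0 kcal/mol with the median added gives 2.4 kcal/mol, 0.6 kcal/mol from the 1.8 kcal/mol at B3LYP-D3(BJ)/def2-TZVP: within that allowance; with nothing added the two barriers lie 0.8 kcal/mol apart; this step is itself among the 308 steps counted.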